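`C[Si](C)(C)[O:4][C:6][CH3:1]`

Bonds to make and break: H1-C6 forms and H1-C1 breaks, in `C[Si](C)(C)[O:4][C:6][CH3:1]>>C[Si](C)(C)[O:4][CH:6]=[CH2:1]`. As drawn, from left to right, this step is a 1,2-shift of hydrogen in a singlet carbene.

Notes for later, reading the reactant `[CH3:1][C:6][O:4][Si](C)(C)C` atom by atom. C6 is the carbene carbon: it has two neighbours, O4 and C1, and bears no hydrogen at all. C1 is a methyl carbon with three hydrogens, H1 among them, and C6 is its one heavy neighbour. O4 links C6 to silicon, and that silicon carries three methyl groups, so the oxygen bears a trimethylsilyl group. Keep in mind that the reacting atoms are C6, C1 and H1, and that C1 and C6 are directly bonded in both drawings, so H1 travels to the atom next door. The other two hydrogens on C1 stay where they are. The trimethylsilyl group appears on both sides with its silicon-oxygen bond and its three methyl groups as drawn in the reactant. C6-O4 is drawn as a single bond on both sides. Both species have the same atoms, five carbons, one oxygen and one silicon among them, and neither shows a formal charge, so this is an isomerisation of a neutral molecule.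

What is new in the product `[CH2:1]=[CH:6][O:4][Si](C)(C)C`: C1-C6 rises to a double bond, C6 now bears the former H1 beside O4, and C1 is a methylene end. That makes it a trimethylsilyl vinyl ether.

The geometries come from B3LYP-D3(BJ)/def2-SVP; the barriers, electronic energies in the gas phase, count from the reactant at its lowest located minimum. The barrier of this step: 21.9 kcal/mol at B3LYP-D3(BJ)/def2-SVP; 22.4 kcal/mol at ωB97M-V/def2-TZVP; the move, +0.5 kcal/mol. Its class, 117 steps computed alike, has a median of +0.8 kcal/mol for that change, with eight of ten from -0.7 kcal/mol to +2.2 kcal/mol: this step lies inside that span. In eight of ten or more of these steps the class's median, added to the barrier at B3LYP-D3(BJ)/def2-SVP, gave the barrier at ωB97M-V/def2-TZVP to within 1.5 kcal/mol: on a next step of the class computed alike allow for that much. For this step too the sum came within the allowance: 22.7 kcal/mol, 0.3 kcal/mol from its barrier at ωB97M-V/def2-TZVP; taken as it is, the barrier at B3LYP-D3(BJ)/def2-SVP misses that at ωB97M-V/def2-TZVP by 0.5 kcal/mol; this step is one of the 117 steps counted.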